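The bonds to be made and broken are read from the reaction as drawn, `COC(=O)[N:4]=[N+:7]=[N-:3].FC(F)(F)OC[C:6]#[CH:9]>>COC(=O)[n:4]1[n:7][n:3][c:6](COC(F)(F)F)[cH:9]1`. As drawn, from left to right, this step is a 1,3-dipolar cycloaddition of an azide to an alkyne. Two bonds form, N4-C9 and N3-C6, and the drawing marks none as breaking. Each new bond joins an end nitrogen of the azide to a carbon of the alkyne. The left side holds two separate molecules. The azide is a chain of three nitrogens, N4, N7 and N3, with a formal positive charge on N7 and a formal negative charge on N3. At one end of this chain, N4 bears the methoxycarbonyl group through its carbonyl carbon; at the other end, N3 carries no substituent. In the alkyne, the reacting carbons are C6 and C9. C9 is the terminal carbon and bears a hydrogen, while C6 bears a methylene group whose oxygen carries the trifluoromethyl group. The right side holds a single molecule, a triazole: a five-membered ring of three nitrogens and two carbons, with no formal charge on any ring atom. In this product the methoxycarbonyl group on N4 stands beside the hydrogen on C9, and the side chain on C6 stands beside N3. C9-C6, a triple bond in the alkyne, and N7-N3, a double bond of the azide chain, are both ring bonds of the product. Both reaction energies are taken between the separate, relaxed molecules of the two sides, the reactant side's energy being taken off the product side's; the class is one in which two molecules become one; the level is B3LYP-D3(BJ)/def2-SVP in the gas phase, for geometries and harmonic frequencies too. In electronic energy the reaction energy is -70.2 kcal/mol, with zero-point energy -65.7 kcal/mol: this step's correction comes to +4.5 kcal/mol. Every vibration keeps some energy even at absolute zero, its zero-point energy; two molecules end as one, so free motion has turned into further vibrations, and the product side holds more zero-point energy. Whatever the class, over 22,029 computed steps in which two molecules become one, the largest with 28 non-hydrogen atoms, around a median of +4.5 kcal/mol, four in five of the corrections lie from +3.4 kcal/mol to +5.6 kcal/mol; a step of an unknown class can go by this: add 4.5 kcal/mol to its electronic reaction energy, give or take 1.1 kcal/mol. That margin comes from the classes counted, most of them cycloadditions, and holds less often outside them. For the 427 steps counted in this class alone the correction has a median of +4.9 kcal/mol and spans +4.3 kcal/mol to +5.3 kcal/mol in four cases of five; this step's own correction lies inside that range. On a further step of the class the estimate of the reaction energy with zero-point energy is its electronic reaction energy plus 4.9 kcal/mol, give or take 0.6 kcal/mol, that range's farthest reach from its median; what the margin covers is the correction's spread, not the error of a reaction energy. For this step the coarser estimate, -65.7 kcal/mol, meets the computed value to the tenth. The class's rule yields -70.2 kcal/mol plus 4.9 kcal/mol, that is -65.3 kcal/mol, and leaves 0.4 kcal/mol to the computed -65.7 kcal/mol: inside the class's margin of 0.6 kcal/mol; of the two the rule by the count of molecules lands nearer.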